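`COC(=O)[C:5](S(C)(=O)=O)=[N+:1]=[N-:2].CC(=O)[C:4]#[CH:9]`

Start with the carbon of the diazo compound: C5 carries a methyl ester group and a methylsulfonyl group, and a double bond joins it to N1. A second double bond joins N1 to the terminal N2. As drawn, N1 has the formal plus charge and N2 the formal minus charge. So the carbon end of this unit bears two groups and no hydrogen. The partner is a small ketone with a terminal triple bond. C4 bears the acetyl group, and C9, at the other end of the triple bond, bears a hydrogen. One alkyne carbon therefore has a carbonyl group right next to it, and the other has none. The whole step, with labels on the reacting atoms, is `COC(=O)[C:5](S(C)(=O)=O)=[N+:1]=[N-:2].CC(=O)[C:4]#[CH:9]>>COC(=O)[C@:5]1(S(C)(=O)=O)[N:1]=[N:2][C:4](C(C)=O)=[CH:9]1`.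

As drawn, from left to right, this step is a 1,3-dipolar cycloaddition of a diazo compound to an alkyne.

Now go through the two sides atom by atom. Two bonds form, C5-C9 and N2-C4. The new bond C5-C9 joins the carbon with the ester and sulfonyl groups to the alkyne carbon that bears the hydrogen. The new bond N2-C4 joins the terminal nitrogen to the alkyne carbon that bears the acetyl group. C5-N1 drops to a single bond, and C9-C4 drops from a triple to a double bond. Every atom of the two molecules ends up in the product, `COC(=O)[C@@]1(S(C)(=O)=O)C=C(C(C)=O)N=N1`.

That product is a five-membered ring, running C5, N1, N2, C4, C9 and back to C5. It holds one double bond between the two nitrogens and one between C4 and C9, and the formal charges of the diazo unit are gone. C5 now has four single bonds, to the ester carbon, the sulfur, N1 and C9, and these four different neighbours make it a stereocentre. C4 keeps its acetyl group, and C9 keeps its hydrogen.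

At the saddle point, the reacting atoms form a ring of five atoms: C5, N1, N2, C4 and C9. The question for this step is how far its two new bonds have come at that point on the path.

How far a bond has come means the share that it has made of its change in Wiberg bond order between the path's two ends; energies are electronic, at B3LYP-D3(BJ)/def2-SVP, in the gas phase, counted from the complex of the two partners. 16.9 kcal/mol up to the saddle point, -43.3 kcal/mol from end to end of the path. The saddle point has C5-C9 at 2.07 Å (bond order 0.39) and N2-C4 at 2.44 Å (bond order 0.21). On the mean the two forming bonds have come 28% of their way at the saddle point; the 233 steps of its class computed alike show a median of 27%, eight of ten between 23% and 30%: this step lies inside that span. Halved at the median of their reaction energies, -44.0 kcal/mol, these steps show a median of 25% at the saddle points of the more downhill half and of 28% in the other half: in this class the bonds have come less far at the saddle points of the more downhill steps; this step is of the less downhill half. Taken class by class, 87 classes computed alike: the classes' saddle points lie at a median of 27% in the third with the most downhill median reaction energies (-107.9 kcal/mol to -31.5 kcal/mol), 39% in the middle third, 51% in the third at the uphill end (-9.5 kcal/mol to +39.7 kcal/mol); this step's class, at -44.0 kcal/mol, belongs to the first third; for related steps textbooks know this direction, the more downhill the earlier the saddle point, as the Hammond postulate. In this step's class the bonds have come within 4 points of the class's median in eight of ten or more of the steps: so much to allow for on a next step of the class; less far the more downhill that next step is.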